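Let us begin with what stands on the board: `Cl[C:2]#[N+:5][N-:8]c1ccccc1.C=CC[CH:6]=[CH2:4]>>C=CC[C@@H:6]1[N:8](c2ccccc2)[N:5]=[C:2](Cl)[CH2:4]1`. In `Cl[C:2]#[N+:5][N-:8]c1ccccc1`, chlorine sits on C2 and the phenyl ring sits on N8. Between them stands N5 with its formal positive charge, and N8 carries the formal negative one. The partner, `C=CC[CH:6]=[CH2:4]`, has two terminal double bonds joined through a methylene group. Only one of them is drawn as reacting, C4-C6. C4 is its bare methylene end, and C6 carries the allyl group.

So C2 and N8 each need a carbon of that double bond, and there are two ways to pair them. Two bonds form on each path. On the substituted carbon at nitrogen path, C2-C4 forms and N8-C6 forms, giving `C=CC[C@H:6]1[CH2:4][C:2](Cl)=[N:5][N:8]1c1ccccc1`. On the substituted carbon at carbon path, C2-C6 forms and N8-C4 forms, giving `C=CC[C@@H:6]1[CH2:4][N:8](c2ccccc2)[N:5]=[C:2]1Cl`. Each product holds a five-membered ring, and in each C4-C6 drops to a single bond and C2-N5 drops from a triple to a double bond.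

That leaves us with three open questions on the board. How far apart are the reacting atoms at each saddle point? Which pairing has the lower barrier? Does one product lie below the other in energy?

Before we go on, a word on the conventions: charges are IAO charges and bond orders are Wiberg bond orders in the IAO basis, at B3LYP-D3(BJ)/def2-SVP. We take the pairing of C2 with C4 and of N8 with C6, where the reacting atoms form a ring of five atoms. The optimised structure has C2-C4 at 2.38 Å and N8-C6 at 2.65 Å at the transition state of the substituted carbon at nitrogen path. Now we turn to the rival pairing, for which the calculation locates C2-C6 at 2.39 Å and N8-C4 at 2.54 Å at the transition state of the substituted carbon at carbon path.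

How high is each barrier? Throughout, the setting, unless another is named: electronic energy, ωB97M-V/def2-TZVP//B3LYP-D3(BJ)/def2-SVP, the gas phase, with a barrier measured from the separated molecules. Setting the two paths side by side, going from the substituted carbon at carbon path to the substituted carbon at nitrogen path lowers the barrier in electronic energy above the separated molecules at ωB97M-V/def2-TZVP//B3LYP-D3(BJ)/def2-SVP in the gas phase by 1.4 kcal/mol, from 3.2 kcal/mol to 1.8 kcal/mol. On those barriers, the substituted carbon at nitrogen path is favoured over the substituted carbon at carbon path, of the paths computed.

What sets the two saddle points apart? We can begin by asking where they sit along their paths, and the transition state is early in both paths. Then we look at the reagent's two end atoms, and the two paths are about the same in the charge on C2 and the charge on N8, all at the transition state. That moves our attention to the carbons of the double bond. C4 is the carbon that meets C2 on one path and N8 on the other. Here the calculation places a charge of -0.30 e on C4 at the transition state of the substituted carbon at nitrogen path and a charge of -0.11 e on C6. The rival pairing shows a charge of -0.29 e on C4 at the transition state of the substituted carbon at carbon path and a charge of -0.12 e on C6.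

And what of the two products on the board? Here the reaction energy in electronic energy between the separate, relaxed molecules of the two sides at ωB97M-V/def2-TZVP//B3LYP-D3(BJ)/def2-SVP in the gas phase on the substituted carbon at nitrogen path, -78.7 kcal/mol, is lower than that on the substituted carbon at carbon path, -77.6 kcal/mol.

We close with the barriers from the geometry optimisation itself, where the barrier in electronic energy above the separated molecules at B3LYP-D3(BJ)/def2-SVP in the gas phase on the substituted carbon at carbon path, -1.3 kcal/mol, is higher than that on the substituted carbon at nitrogen path, -3.0 kcal/mol.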